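Which bonds change, and between which atoms, when this enol carbamate becomes a keto amide? The reactant `C/[CH:6]=[C:7](/C)[O:3][C:5](N)=O` carries a methyl group and a hydrogen on C6, and a methyl group and O3 on C7, with a double bond joining C6 and C7. O3 links C7 to C5, the carbonyl carbon of the carbamate group, and C5 also bears an amino group. The product is `C[CH:6]([C:5](N)=O)[C:7](C)=[O:3]`. This step is classed by the bonds that change in it: a carbon-carbon bond forms, a carbon-oxygen bond breaks, a carbon-oxygen single bond becomes a double bond and a carbon-carbon double bond becomes a single bond; the other members are steps that start from one molecule, taken from a public data set and computed anew, that share this pattern. Of a structure only the changing bonds, and which of them have an atom in common, decide on membership; 10 non-hydrogen atoms is the largest member's size. Reactant and product are isomers. The carbamate carbon C5 changes partner: C5-O3 breaks and the new bond C5-C6 forms. On the other side of O3, C7-O3 rises to a double bond, and C7-C6 drops to a single bond. At the saddle point the reacting atoms C5, O3, C7 and C6 form a ring of four atoms. New in the product are a ketone and an amide on one carbon: C6, now saturated, bears its methyl group, its hydrogen, the ketone carbon C7 and the amide carbon C5, and O3 is the ketone oxygen on C7. B3LYP-D3(BJ)/def2-SVP for energies, geometries and harmonic frequencies alike, an ideal gas at 298.15 K and 1 atm; in this class one molecule passes through the saddle point, and barriers count from the minimum at the reactant end of the path. A Gibbs free energy of activation adds to the electronic barrier the changes in zero-point energy, thermal enthalpy and, times minus the temperature, entropy. In free energy the barrier of this step reads 62.1 kcal/mol, in electronic energy 63.1 kcal/mol: they differ by the correction, -1.0 kcal/mol. 79 steps counted for the class: a median correction of -1.8 kcal/mol, four in five between -3.5 kcal/mol and -0.3 kcal/mol; this step's correction lies inside that range. On a further step of the class take 1.8 kcal/mol off the electronic barrier and keep a margin of 1.7 kcal/mol: that held in at least four of five counted steps. On this step the rule predicts 61.3 kcal/mol, the calculation finds 62.1 kcal/mol, 0.8 kcal/mol away, inside the margin.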